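`CNC(=O)[C:3](/[CH:6]=[CH:7]/CCC[CH:9]=[CH2:5])=[CH2:1]`

The bonds to be made, C7-C9 and C1-C5, stand in the reaction `CNC(=O)[C:3](/[CH:6]=[CH:7]/CCC[CH:9]=[CH2:5])=[CH2:1]>>CNC(=O)[C:3]1=[CH:6][C@@H:7]2CCC[C@@H:9]2[CH2:5][CH2:1]1`. As drawn, from left to right, this step is an intramolecular Diels-Alder reaction. The reactant is an open chain with a methylamide group on C3, joined through its carbonyl carbon. Its diene runs over C1, C3, C6 and C7, and a separate double bond, C9-C5, ends the chain. Three methylene groups link C7 to C9. C1 and C5 are methylene ends, and C6, C7 and C9 each bear one hydrogen. The product is bicyclic: C1, C3, C6, C7, C9 and C5 make up a six-membered ring, and the new bond C7-C9 is shared with a five-membered ring that contains the three methylene groups. No bond between two atoms is lost outright. C3-C1, C7-C6 and C9-C5 each drop to a single bond, and C6-C3 rises to a double bond. In the product, C7 and C9 are the two ring-fusion carbons, each with its hydrogen and each drawn with a defined configuration, while C1 and C5 are methylene groups of the six-membered ring. The geometries come from B3LYP-D3(BJ)/def2-SVP and stay the same at both levels; by reaction energy is meant the difference between the reactant and the product, each at its lowest located minimum; the comparison is of electronic energies in the gas phase. For this step the calculation gives a reaction energy of -36.9 kcal/mol at B3LYP-D3(BJ)/def2-SVP and of -31.8 kcal/mol at B3LYP-D3(BJ)/def2-TZVP; that is a shift of +5.1 kcal/mol. Within the class, over 360 counted steps, the same change of level shifts the reaction energy by +6.1 kcal/mol in the median, by +5.0 kcal/mol to +7.9 kcal/mol in eight of ten; this step is among those counted and lies inside that span. As to a further step of the class, the reaction energy at B3LYP-D3(BJ)/def2-TZVP is estimated as the one at B3LYP-D3(BJ)/def2-SVP plus 6.1 kcal/mol, usually to within 1.8 kcal/mol, that span's farthest reach from its median; that margin is on the change of level alone. This step by the rule: -36.9 kcal/mol plus 6.1 kcal/mol comes to -30.8 kcal/mol; the calculation at B3LYP-D3(BJ)/def2-TZVP has -31.8 kcal/mol; the difference, 1.0 kcal/mol, is inside the margin.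

How often such an estimate holds was counted on some computed cases of the class; for further cases it may hold less often.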